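`C[Si](C)(C)CC[S:4][O:8][CH2:1][C:5]#[CH:9]`

The ring of atoms in which the bonds change has five members at the saddle point: S4, O8, C1, C5 and C9. Those labels stand on the atoms in `C[Si](C)(C)CC[S:4][O:8][CH2:1][C:5]#[CH:9]>>C[Si](C)(C)CC[S@:4]([CH:9]=[C:5]=[CH2:1])=[O:8]`. As drawn, from left to right, this step is a [2,3]-sigmatropic rearrangement of a propargylic sulfenate to an allenyl sulfoxide.

Start with the reactant, `[CH:9]#[C:5][CH2:1][O:8][S:4]CC[Si](C)(C)C`. S4 carries two single bonds: one to O8, and one to a chain of two methylene carbons that ends at a silicon atom with three methyl groups. That silicon-bearing chain lies outside the reacting atoms and is drawn the same on both sides. O8 links S4 to C1. C1 is a methylene carbon with two hydrogens, joined by a single bond to C5. C5 and C9 make up a terminal alkyne: they share a triple bond, C9 carries one hydrogen, and C5 carries none.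

Now the changes, all within the five labelled atoms. C9-S4 forms, joining the terminal alkyne carbon directly to sulfur. C1-O8 breaks, which cuts the oxygen away from the methylene carbon. C5-C1 rises to a double bond. O8-S4 rises to a double bond as well. C9-C5, a triple bond in the reactant, is a double bond in the product.

The product is `[CH2:1]=[C:5]=[CH:9][S@:4](=[O:8])CC[Si](C)(C)C`. New in it is the allene unit, with C5 in the middle, double-bonded to both neighbours, a methylene end at C1, and one hydrogen still on C9. S4 now bears three groups: the doubly bonded O8, the allene carbon C9 and the silicon-bearing chain. It is drawn with a defined configuration.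

Counted from the reactant at its lowest located minimum; in this class one molecule passes through the saddle point; all at B3LYP-D3(BJ)/def2-SVP in the gas phase, the geometries and harmonic frequencies too. Vibrations keep half a quantum each even at absolute zero: the zero-point energy; its change on the way to the saddle point goes into the barrier. The barrier goes from 22.0 kcal/mol in electronic energy to 20.5 kcal/mol with zero-point energy: by -1.5 kcal/mol. Over 66 counted reactions of the class: a median of -1.5 kcal/mol, -1.8 kcal/mol to -1.3 kcal/mol for four in five. What to try on a further reaction of the class: take off 1.5 kcal/mol, allow a margin of 0.3 kcal/mol; at least four cases in five stayed inside that. Here: 22.0 kcal/mol less 1.5 kcal/mol leaves 20.5 kcal/mol, against 20.5 kcal/mol computed: 0.0 kcal/mol apart, inside the margin.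

How often such an estimate holds was counted on some computed cases of the class; for further cases it may hold less often.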